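Groups at the reacting atoms, straight from the drawing: in the alkene `C[C:3](C=O)=[CH2:6]`, C3 carries a methyl group and an aldehyde group, while C6 is a bare methylene end. In the nitrile ylide `[CH:5]#[N+:7][CH2-:8]`, C5 has one hydrogen and is bonded to N7, which bears the formal plus charge, and C8 is a methylene carbon with the formal minus charge. The product `C[C@@:3]1(C=O)[CH:5]=[N:7][CH2:8][CH2:6]1` is a five-membered ring holding one nitrogen, a cyclic imine. As drawn, from left to right, this step is a 1,3-dipolar cycloaddition of a nitrile ylide to an alkene. New on the product side are C5-C3 and C8-C6. C3-C6 drops to a single bond. The carbon-nitrogen triple bond of the ylide stands as a double bond in the product, and both formal charges are gone. C3 ends up bonded to four carbons: its methyl carbon, its aldehyde carbon, C5 and C6. C6 and C8 are methylene groups joined to each other. The comparison is of electronic energies in the gas phase; the geometries come from B3LYP-D3(BJ)/def2-SVP and stay the same at both levels; a reaction energy is the difference between the separate, relaxed molecules of the two sides. This step's reaction energy is -58.4 kcal/mol at B3LYP/def2-SVP and -64.5 kcal/mol at B3LYP-D3(BJ)/def2-SVP: a shift of -6.1 kcal/mol. Among the 262 steps counted for this class, the median shift is -7.4 kcal/mol, with eight of ten between -9.0 kcal/mol and -6.1 kcal/mol; among those counted, this step lies at the upper end of that span. As to a further step of the class, the estimate of the reaction energy at B3LYP-D3(BJ)/def2-SVP is the value at B3LYP/def2-SVP less 7.4 kcal/mol; the margin is 1.6 kcal/mol, that span's farthest reach from its median; the margin tells how well the one level can stand in for the other in this class, not how accurate either is. On this step: -58.4 kcal/mol less 7.4 kcal/mol gives -65.8 kcal/mol; at B3LYP-D3(BJ)/def2-SVP the calculation gives -64.5 kcal/mol, a gap of 1.3 kcal/mol, inside the margin.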